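At the reactant end of the path stands an open chain, `[H]/[N:8]=[C:6](\C)[CH:4]=[C:9]=[NH:7]`. Nitrogen N8 carries one hydrogen and is doubly bonded to C6, which also bears the methyl group. C6 is singly bonded to C4, a carbon with one hydrogen. C4 is doubly bonded to C9, and C9 is doubly bonded to the terminal nitrogen N7, which again carries one hydrogen. The two nitrogen atoms are thus the two ends of a chain of five atoms, and they share no bond.

The product is `C[c:6]1[nH:8][nH+:7][c-:9][cH:4]1`, a ring of five atoms as drawn, in which N8 and N7 are neighbours, N7 has a formal positive charge and C9 a formal negative charge. One bond forms, N8-N7, and no bond breaks. The hydrogen atoms stay where they were, one on each nitrogen and one on C4. The other four bonds of the chain, C6-N8, C6-C4, C4-C9 and N7-C9, remain in place and become ring bonds. In the calculation, the reacting atoms form a ring of five atoms at the transition state.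

Three questions are open. How is the path shaped? Where on it does the transition state lie? How high is the barrier?

Two conventions come ahead of the numbers. For the description of bonding, charges are IAO charges and bond orders are Wiberg bond orders in the IAO basis. For the energies, unless something else is named, an energy here is an electronic energy at B3LYP-D3(BJ)/def2-SVP in the gas phase, and a barrier is counted from the minimum at the reactant end of the path.

On the shape of the path, the path runs in one stage. The quantity to watch along it is the contact between the two nitrogen atoms, through its length and its bond order, beside the energy. At the middle of the stretch the two chain ends already face each other across the gap that the new bond is to span: 50% into the stretch of the path in which the bonds change, the electronic energy at B3LYP-D3(BJ)/def2-SVP in the gas phase stands at 33.6 kcal/mol above the minimum at the reactant end of the path; N8-N7 is 1.95 Å long (bond order 0.38).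

The next thing to locate is the top of the profile. According to the optimised path, the transition state comes at 63% of the stretch of the path in which the bonds change. Measured on the bonds themselves, judged by how far the bond changes have come, the transition state is central. For the new bond alone, N8-N7 is half changed at 63% of the stretch of the path in which the bonds change.

The height at this point answers the third question. The profile itself yields a barrier of 35.1 kcal/mol in electronic energy above the minimum at the reactant end of the path at B3LYP-D3(BJ)/def2-SVP in the gas phase. A second energy on the same geometries gives a barrier of 39.3 kcal/mol in electronic energy above the minimum at the reactant end of the path at ωB97M-V/def2-TZVP//B3LYP-D3(BJ)/def2-SVP in the gas phase.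

What remains is to look at the nitrogen-nitrogen contact and the energy on the product side of the saddle point: 74% into the stretch of the path in which the bonds change, the electronic energy at B3LYP-D3(BJ)/def2-SVP in the gas phase stands at 33.8 kcal/mol above the minimum at the reactant end of the path; N8-N7 is 1.71 Å long (bond order 0.67).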